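In `N#Cc1ccc([C:2]#[N+:7][S-:9])cc1` the carbon C2 bears a phenyl ring whose cyano group stands para to it, and C2 is joined by a triple bond to N7. N7 carries a formal positive charge and is joined to S9, which carries a formal negative charge. The chain of C2, N7 and S9 has two ends: C2 next to the phenyl ring, and S9 with no further substituent. In `CS[CH:1]=[CH2:8]` a double bond joins C1 and C8. C1 bears one hydrogen and a methylthio group, attached through its sulfur, and C8 is a methylene end with two hydrogens. The two alkene carbons carry different groups, so the two ends of the chain can pair with them in two ways. The product as drawn, `CS[C@@H:1]1[S:9][N:7]=[C:2](c2ccc(C#N)cc2)[CH2:8]1`, shows the pairing that this step takes: C2 is bonded to C8, and S9 to C1. Its five-membered ring runs C1, S9, N7, C2, C8 and back to C1. C1 now has two sulfur neighbours, S9 in the ring and the sulfur of the methylthio group, along with C8 and one hydrogen, and it is a stereocentre as drawn. N7 stands between S9 and C2, with a single bond to S9 and a double bond to C2, and the formal charges of the reactant are gone. The cyano group, the phenyl ring and the methyl group stay as drawn, so the second carbon-nitrogen triple bond of the partner takes no part. What remains is the height of the barrier on the way to this ring. No structure was relaxed in a solvent: each number there rests on single points at the gas-phase geometries and is set against the gas phase; energies are electronic, at B3LYP-D3(BJ)/def2-SVP, the barrier counted from the complex of the two partners; 0.5 kcal/mol or less counts as about the same. The calculation gives a barrier of 11.0 kcal/mol in the gas phase. In the conductor-like model acetonitrile lowers the barrier by 0.3 kcal/mol and toluene lowers it by 0.1 kcal/mol: both count as about the same as in the gas phase. In SMD acetonitrile lowers the barrier by 0.5 kcal/mol and toluene lowers it by 0.2 kcal/mol: both count as about the same as in the gas phase. Which of the two continuum models is used, the conductor-like one or SMD, moves the barrier by no more than 0.5 kcal/mol for either solvent. The charges are IAO charges. The labelled atoms are C2, the carbon bearing the phenyl ring; N7 and S9, the nitrogen and the sulfur of the chain; C1, the alkene carbon bearing the methylthio group; and C8, the methylene end: C2-C8 and S9-C1 are the new bonds, C2-N7 drops to a double bond, and C8-C1 drops to a single bond. At the transition state the labelled atoms bear about as much charge, signs aside, as at the reactant end of the path. Of every 100 steps computed alike whose labelled atoms bear about as much charge, signs aside, at the transition state, acetonitrile in the conductor-like model lowers the barrier in 46, leaves it about the same in 36 and raises it in 18: this step is one of the 36 with about the same barrier; in SMD acetonitrile leaves this step's barrier about the same.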